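The bonds that have to be made and broken can be read straight off the drawing: `CC(C)C(C)(C)[C:3]#[CH:9].Cl[B:8](Cl)[Cl:1]>>CC(C)C(C)(C)/[C:3](=[CH:9]/[Cl:1])[B:8](Cl)Cl`. C3-B8 forms, C9-Cl1 forms and B8-Cl1 breaks. As drawn, from left to right, this step is a haloboration of an alkyne, boron and the halogen adding to one side over four centres.

C3 is the inner carbon of the alkyne, and it carries the quaternary carbon with two methyl groups and an isopropyl group. C9 is the terminal carbon, with its hydrogen. C3-C9 is drawn as a triple bond on the left and as a double bond on the right. Boron starts with three chlorines and finishes with two, and Cl1 is the chlorine that ends up on C9.

The saddle point of this change and the minima on both sides were optimised at B3LYP-D3(BJ)/def2-SVP. Every other level here is a single point on those structures. Any barrier I quote for this step has to carry the name of its level, and that leaves me with plain questions. How high is the barrier at the level of the geometry? What do the three single points give on the same structures? How far does each of them stand from that first figure?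

Before any number, the terms: the level is B3LYP-D3(BJ)/def2-SVP in the gas phase, the energies are given in electronic energy and a barrier is counted from the separated molecules, unless something else is named. The optimised structures start us off with a barrier of 12.7 kcal/mol in electronic energy above the separated molecules at B3LYP-D3(BJ)/def2-SVP in the gas phase.

Next come the single points, one basis set after another. The first of them gives a barrier of 16.2 kcal/mol in electronic energy above the separated molecules at M06-2X/6-31G(d)//B3LYP-D3(BJ)/def2-SVP in the gas phase. For the second, the figure is a barrier of 17.8 kcal/mol in electronic energy above the separated molecules at M06-2X/6-311+G(d,p)//B3LYP-D3(BJ)/def2-SVP in the gas phase. The third shows a barrier of 20.3 kcal/mol in electronic energy above the separated molecules at M06-2X/def2-TZVP//B3LYP-D3(BJ)/def2-SVP in the gas phase.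

A synthetic chemist also wants the balance of the whole step, from the molecules on the left to the product on the right. The level of the geometry has a reaction energy of -17.9 kcal/mol in electronic energy between the separate, relaxed molecules of the two sides at B3LYP-D3(BJ)/def2-SVP in the gas phase. The first single point gives a reaction energy of -17.2 kcal/mol in electronic energy between the separate, relaxed molecules of the two sides at M06-2X/6-31G(d)//B3LYP-D3(BJ)/def2-SVP in the gas phase. The second has a reaction energy of -13.8 kcal/mol in electronic energy between the separate, relaxed molecules of the two sides at M06-2X/6-311+G(d,p)//B3LYP-D3(BJ)/def2-SVP in the gas phase. The third gives a reaction energy of -12.9 kcal/mol in electronic energy between the separate, relaxed molecules of the two sides at M06-2X/def2-TZVP//B3LYP-D3(BJ)/def2-SVP in the gas phase.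

That leaves the last question, the gap between each single point and the starting figure for the barrier, in the same order as before. For the first single point, from B3LYP-D3(BJ)/def2-SVP to M06-2X/6-31G(d)//B3LYP-D3(BJ)/def2-SVP the barrier, counted from the separated molecules, rises by 3.5 kcal/mol; both barriers are in electronic energy in the gas phase. The second comes next: from B3LYP-D3(BJ)/def2-SVP to M06-2X/6-311+G(d,p)//B3LYP-D3(BJ)/def2-SVP the barrier, counted from the separated molecules, rises by 5.1 kcal/mol; both barriers are in electronic energy in the gas phase. And for the third, from B3LYP-D3(BJ)/def2-SVP to M06-2X/def2-TZVP//B3LYP-D3(BJ)/def2-SVP the barrier, counted from the separated molecules, rises by 7.6 kcal/mol; both barriers are in electronic energy in the gas phase.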